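Which bonds have to be made and broken, and between which labelled atoms? Read them off the reaction as drawn: `[CH:6]#[N+:8][NH-:4].CC/[CH:5]=[CH:7]\C>>CC[C@H:5]1[CH:6]=[N:8][NH:4][C@H:7]1C`. As drawn, from left to right, this step is a 1,3-dipolar cycloaddition of a nitrile imine to an alkene.

Two bonds form: C6-C5 and N4-C7. None breaks outright. What gives way instead? C5-C7, the double bond of the alkene, drops to a single bond, and C6-N8, drawn triple in the nitrile imine, is drawn double in the product. Now look at the atoms themselves. In the nitrile imine, C6 carries one hydrogen, N8 in the middle carries the formal plus charge, and N4 carries one hydrogen and the formal minus charge. In the alkene, C5 bears an ethyl group and C7 a methyl group, and these two groups are drawn cis. What do you get? A five-membered ring of C5, C6, N8, N4 and C7, uncharged, with C5 and C7 as its two stereocentres.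

A barrier is counted from the separated molecules; the level is B3LYP-D3(BJ)/def2-SVP throughout, and the kind of energy is electronic; no structure was relaxed in a solvent model: each such model acts on the gas-phase geometries as they are. The barrier of this step is 6.3 kcal/mol in the gas phase, 8.8 kcal/mol in a conductor-like polarizable continuum model of acetonitrile: the change of medium shifts the barrier by +2.5 kcal/mol. Across the 217 steps counted in this class, the same change of medium shifts the barrier by +2.2 kcal/mol in the median, and by +1.4 kcal/mol to +3.0 kcal/mol in eight of ten; this step belongs to those counted and lies within that span. Where a further step of this class comes in, the barrier in the gas phase plus 2.2 kcal/mol serves as the estimate of the one in the conductor-like model of acetonitrile; that estimate has a margin of 0.8 kcal/mol (so far does the span reach from its median); the margin speaks of the shift alone and leaves open whether the continuum model is right. With this step's own numbers the rule reads 6.3 kcal/mol plus 2.2 kcal/mol, or 8.5 kcal/mol; in the conductor-like model of acetonitrile the calculation finds 8.8 kcal/mol, and that leaves 0.3 kcal/mol, inside the margin; with nothing added the gap would be 2.5 kcal/mol.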